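Bonds to make and break in `N#C[c:1]1[cH:2][cH:4]o[cH:3]1.CC1(C)CC(C)(C)[C:6]1=[S:8]>>CC1(C)CC(C)(C)[C:6]12[C@H:3]1O[C@H:4]([CH:2]=[C:1]1C#N)[S:8]2`: C3-C6 forms, C4-S8 forms, and C6-S8 drops to a single bond. The step drawn here, read from left to right, is a hetero-Diels-Alder reaction of a diene with a thiocarbonyl compound.

The diene partner is a furan, `N#C[c:1]1[cH:2][cH:4]o[cH:3]1`. Going round its five-membered ring: the ring oxygen, C3, C1, C2, C4, and back to the oxygen. C3, C2 and C4 each carry one hydrogen, and C1 carries the cyano group. The diene ends are C3 and C4, the two carbons bonded to the ring oxygen. The thiocarbonyl partner is `CC1(C)CC(C)(C)[C:6]1=[S:8]`. Here C6 is double-bonded to S8 and belongs to a four-membered carbon ring. Its two ring neighbours each carry two methyl groups, and the fourth ring atom is a methylene carbon.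

The end next to the cyano-bearing C1 is C3, and it takes C6. The other end, C4, lies next to C2 and takes S8. In the furan ring, C3-C1 and C2-C4 drop to single bonds and C1-C2 rises to a double bond.

New in the product, `CC1(C)CC(C)(C)[C:6]12[S:8][C@H:4]1[CH:2]=[C:1](C#N)[C@@H:3]2O1`, is a six-membered ring made of C3, C6, S8, C4, C2 and C1, with the ring oxygen bridging C3 and C4. C3 now bears C6 beside its hydrogen and the oxygen, and C4 bears S8 beside its hydrogen and the oxygen. C6 has become a spiro carbon, shared by the new ring and the four-membered ring.

On geometries from B3LYP-D3(BJ)/def2-SVP throughout: electronic energies in the gas phase, with barriers from the separated molecules. Between B3LYP-D3(BJ)/def2-SVP and B3LYP-D3(BJ)/def2-TZVP this step's barrier moves by +4.9 kcal/mol: from 14.9 kcal/mol to 19.8 kcal/mol. Computed alike, 148 steps of its class show a median move of +3.6 kcal/mol; the middle eight tenths reach from +2.6 kcal/mol to +4.5 kcal/mol: this step lies over the upper end of that span. The B3LYP-D3(BJ)/def2-TZVP barrier of a next step computed alike is estimated from its B3LYP-D3(BJ)/def2-SVP barrier by adding the class's median, and 1.0 kcal/mol is the allowance: the sum lay that near in eight of ten or more of the steps counted. With nothing added this step's barriers at B3LYP-D3(BJ)/def2-SVP and at B3LYP-D3(BJ)/def2-TZVP lie 4.9 kcal/mol apart; the sum with the median, 18.5 kcal/mol, is 1.3 kcal/mol off, outside the allowance. This step is one of the 148 steps counted.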